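Let us begin with what the forecaster could see, and what not. It had the two drawn structures, `[CH2:11]=[CH:3][CH2:6][O:13][c:9]1[cH:8][cH:4][c:10](Cl)[cH:2][cH:12]1` and `C=CC[C@@H]1C=C(Cl)C=CC1=O`, the list of bonds that change, the method and the medium. It had no energy, no distance and no bond order from the calculation.

What do the structures say by themselves? You have a benzene ring that carries chlorine on C10 and, across the ring, the ether oxygen O13 on C9. O13 holds an allyl chain of three carbons: C6, C3 and C11. In the product the chain hangs from C8, the ring carbon next to C9, and it is attached by its other end. C8-C11 forms and O13-C6 breaks. Count the atoms involved: O13, C6, C3, C11, C8, C9. That is a ring of six reacting atoms, and the path asked about has them in a chair. In the drawing C9-O13 and C3-C6 rise to double bonds, C3-C11 drops to a single bond, and C8 ends with four single bonds.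

How did the forecaster get from there to numbers? The forecaster reasoned that the ring gives up its special stability in this step. It expected the new carbonyl group to pay back only part of that cost. The chlorine was thought to be a spectator that should change the picture only slightly. From this the forecaster inferred its estimate of the barrier. On geometry, the forecaster pictured an open transition state with both bonds partial. It expected O13-C6 to be stretched beyond a normal single bond, and it expected C8-C11 to be still long, since a new bond to a ring carbon should lag. On position, the forecaster reasoned that the step should be about thermoneutral or mildly uphill, so that the transition state would be central.

Now the calculation. Look at the geometry of the saddle point: the calculation gives lengths of 2.21 Å for C8-C11 and 2.15 Å for O13-C6 at the transition state. For scale, it gives an O13-C6 distance of 1.42 Å at the reactant end of the path, and a C8-C11 distance of 1.57 Å at the product end of the path.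

How far has each bond changed? One convention is needed here: the bond orders are of Wiberg's kind, in the IAO basis and the charges are IAO charges, at B3LYP-D3(BJ)/def2-SVP. The calculation finds that O13-C6 has covered 71% of the way to its product bond order at the transition state, and that C8-C11 has covered 39% of the way to its product bond order. On the sequence, along the path C8-C11 lags behind O13-C6, and the path runs in one stage. What does the oxygen do meanwhile? The calculation gives a charge of -0.33 e on O13 at the reactant end of the path and a charge of -0.44 e on O13 at the transition state. The carbonyl group in the making shows a bond order of 1.46 for C9-O13.

And the energies? Again a convention comes with them: barriers are counted from the reactant at its lowest located minimum; unless something else is named they are given in electronic energy with zero-point energy, in the gas phase, at ωB97M-V/def2-TZVP//B3LYP-D3(BJ)/def2-SVP. The calculation gives a barrier of 39.1 kcal/mol in electronic energy with zero-point energy above the reactant at its lowest located minimum at ωB97M-V/def2-TZVP//B3LYP-D3(BJ)/def2-SVP in the gas phase. For the step as a whole it gives a reaction energy of 9.0 kcal/mol in electronic energy with zero-point energy between the separate, relaxed molecules of the two sides at ωB97M-V/def2-TZVP//B3LYP-D3(BJ)/def2-SVP in the gas phase.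

Now you can go through the guesses one at a time. On the height of the climb, the blind forecast of 34.0 kcal/mol for the barrier in electronic energy with zero-point energy above the reactant at its lowest located minimum at ωB97M-V/def2-TZVP//B3LYP-D3(BJ)/def2-SVP in the gas phase came out 5.1 kcal/mol too low. On the bond that is being made, the blind forecast of 2.20 Å for C8-C11 at the transition state came out 0.01 Å too short, which counts as a hit. On the bond that is being given up, the forecast of 1.95 Å for O13-C6 came out 0.20 Å too short. On where the saddle point lies along the path, the blind forecast that the transition state would be central holds: this is a central transition state.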